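Start with what you can read off the drawing: `O=c1o[cH:8][cH:6][cH:4][cH:1]1.C[C:2](C=O)=[CH2:7]>>C[C@@:2]1(C=O)[C@H:1]2C(=O)O[C@H:8]([CH:6]=[CH:4]2)[CH2:7]1`. In the ring, C1 sits next to the carbonyl carbon and C8 sits next to the ring oxygen, while C4 and C6 lie between them. On the open-chain partner, C2 carries a methyl group and a formyl group, and C7 is a methylene end. C1-C2 forms and C8-C7 forms, so two new bonds bridge the ring. C2-C7, C1-C4 and C6-C8 drop to single bonds, and C4-C6 rises to a double bond.

The step drawn here, read from left to right, is a Diels-Alder reaction of a 2-pyrone with an alkene.

How high is the barrier of this step? And when you say "the barrier", which number do you mean, given that one saddle point can be quoted in several ways? Let us settle the terms. Unless something else is named, an energy here is an electronic energy at ωB97M-V/def2-TZVP on geometries from B3LYP-D3(BJ)/def2-SVP in the gas phase and a barrier is counted from the separated molecules.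

Begin with the bare electronic energy: the step has an 18.8 kcal/mol barrier above the separated molecules, in electronic energy at ωB97M-V/def2-TZVP//B3LYP-D3(BJ)/def2-SVP in the gas phase. What comes next on the ladder? Zero-point energy is the vibrational energy that a molecule keeps even in its lowest vibrational state. With that term included, you read a 20.3 kcal/mol barrier above the separated molecules, in electronic energy with zero-point energy at ωB97M-V/def2-TZVP//B3LYP-D3(BJ)/def2-SVP in the gas phase. Enthalpy is the next rung, and there the calculation finds a 19.5 kcal/mol barrier above the separated molecules, in enthalpy at ωB97M-V/def2-TZVP//B3LYP-D3(BJ)/def2-SVP in the gas phase. Now turn to free energy, where the step stands at a 33.7 kcal/mol barrier above the separated molecules, in free energy (harmonic, 1 atm) at ωB97M-V/def2-TZVP//B3LYP-D3(BJ)/def2-SVP in the gas phase. What about the low modes? Their other treatment gives a 34.0 kcal/mol barrier above the separated molecules, in free energy (low modes after Grimme, 1 atm) at ωB97M-V/def2-TZVP//B3LYP-D3(BJ)/def2-SVP in the gas phase. And the standard state? Switch it, and the harmonic treatment shows a 31.8 kcal/mol barrier above the separated molecules, in free energy (harmonic, 1 M) at ωB97M-V/def2-TZVP//B3LYP-D3(BJ)/def2-SVP in the gas phase. The same switch with the other low-mode treatment shows a 32.1 kcal/mol barrier above the separated molecules, in free energy (low modes after Grimme, 1 M) at ωB97M-V/def2-TZVP//B3LYP-D3(BJ)/def2-SVP in the gas phase.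

Now keep the geometries as they are and swap the method. With the saddle point and the minima on both sides kept as optimised at B3LYP-D3(BJ)/def2-SVP, the barrier in electronic energy above the separated molecules in the gas phase comes to 12.9 kcal/mol at B3LYP-D3(BJ)/def2-SVP, 12.5 kcal/mol at B3LYP-D3(BJ)/6-31G(d), 14.2 kcal/mol at M06-2X/6-31G(d), 13.7 kcal/mol at PBE0-D3(BJ)/def2-TZVP and 18.8 kcal/mol at ωB97M-V/def2-TZVP. How does each one sit beside the level of the geometries? From B3LYP-D3(BJ)/def2-SVP to B3LYP-D3(BJ)/6-31G(d)//B3LYP-D3(BJ)/def2-SVP the barrier, counted from the separated molecules, moves by 0.4 kcal/mol: the two values count as about the same; both barriers are in electronic energy in the gas phase. Next, from B3LYP-D3(BJ)/def2-SVP to M06-2X/6-31G(d)//B3LYP-D3(BJ)/def2-SVP the barrier, counted from the separated molecules, rises by 1.3 kcal/mol; both barriers are in electronic energy in the gas phase. Finally, from B3LYP-D3(BJ)/def2-SVP to PBE0-D3(BJ)/def2-TZVP//B3LYP-D3(BJ)/def2-SVP the barrier, counted from the separated molecules, moves by 0.8 kcal/mol: the two values count as about the same; both barriers are in electronic energy in the gas phase.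

And where does the step lead? The step ends with a reaction energy of -23.9 kcal/mol between the minima at the two ends of the path, in electronic energy at ωB97M-V/def2-TZVP//B3LYP-D3(BJ)/def2-SVP in the gas phase. The geometry level reports a reaction energy of -16.2 kcal/mol between the minima at the two ends of the path, in electronic energy at B3LYP-D3(BJ)/def2-SVP in the gas phase.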